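`O=c1o[cH:1][cH:9][cH:2][c:7]1C(F)(F)F.CO[C:8]#[CH:4]>>CO[C:8]1=[CH:4][C@@:7]2(C(F)(F)F)C(=O)O[C@@H:1]1[CH:9]=[CH:2]2`

`O=c1o[cH:1][cH:9][cH:2][c:7]1C(F)(F)F.FC(F)(F)[C:8]#[CH:4]>>O=C1O[C@H:1]2[CH:9]=[CH:2][C@:7]1(C(F)(F)F)[CH:4]=[C:8]2C(F)(F)F`

Read from left to right, both reactions drawn here are of one class: each is a Diels-Alder reaction of a 2-pyrone with an alkyne.

Both reactions begin from one and the same pyrone, a six-membered ring of five carbons and one oxygen, with a carbonyl group beside the ring oxygen. From that oxygen the ring runs through C1, C9, C2 and C7 back to the carbonyl carbon, and C7 bears a trifluoromethyl group. The partner in each reaction is a terminal alkyne, with hydrogen on C4 and a substituent on C8. In the methoxy member and the trifluoromethyl member alike, two bonds form: C7-C4 and C1-C8. No bond is drawn as breaking. C7-C2 drops to a single bond, as does C9-C1, and C2-C9 rises to a double bond. C4-C8, a triple bond in the alkyne, is a double bond in the product.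

The one group that is changed is the substituent on C8: a methoxy group, attached through its oxygen, in the methoxy member, and a trifluoromethyl group in the trifluoromethyl member. C8 is an atom that gains a bond, so the changed group stands directly on a reacting atom. Each product is a bridged bicyclic lactone. C1 and C7 are its bridgeheads, linked through the ring oxygen and the carbonyl carbon, through C9 and C2, and through C8 and C4.

The two barriers have the same kind of zero: the separated molecules; both media use one set of geometries, optimised in the gas phase; gaps of 1.0 kcal/mol or less are left uncalled; electronic energy and the level B3LYP-D3(BJ)/def2-SVP apply to every barrier here.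

The barriers in the gas phase are 16.6 kcal/mol for the methoxy member and 14.3 kcal/mol for the trifluoromethyl member: the two lie 2.3 kcal/mol apart, and the trifluoromethyl member has the lower barrier.

In a conductor-like polarizable continuum model of acetonitrile the barrier is 19.2 kcal/mol for the methoxy member and 16.4 kcal/mol for the trifluoromethyl member: the two lie 2.8 kcal/mol apart, and the trifluoromethyl member has the lower barrier.

The barriers move by +2.6 kcal/mol for the methoxy member and by +2.1 kcal/mol for the trifluoromethyl member between the gas phase and the conductor-like model of acetonitrile: the gap (the trifluoromethyl member's barrier less the methoxy member's) goes from -2.3 kcal/mol to -2.8 kcal/mol and so moves by 0.5 kcal/mol.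

Taking the counted pairs of the class together, 533 pairs of 315 reactions, a gap moves by 0.5 kcal/mol in the median where a barrier moves by 1.2 kcal/mol (sizes alone), and by 0.9 kcal/mol or less in eight pairs of ten; 344 of the pairs have a gap that is called in the gas phase: in the conductor-like model of acetonitrile the order is kept in 308 of these, turned round in none and too close to call in 36; this pair is among those counted.

Should a further pair of this class come up, take the gap in the gas phase as the estimate of the gap in the conductor-like model of acetonitrile, usually to within 0.9 kcal/mol; a single barrier is another matter: its median move, 1.2 kcal/mol, is at least twice the gap's, 0.5 kcal/mol; none of these numbers says how accurate the continuum model is.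

This pair's gap moves by 0.5 kcal/mol, within the allowance of 0.9 kcal/mol; and the order stands: the lower barrier is the trifluoromethyl member's in the gas phase and in the conductor-like model of acetonitrile.

How often such an estimate holds was counted on some computed cases of the class; for further cases it may hold less often.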